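Exam question: in the step `C/N=C1\OC[O:6][CH2:1]1>>C/N=C1\OC[O+:6]=[C-:1]1.[H][H]`, which bonds are made and broken, at which atoms, and where does its barrier stand among its class? By its class are meant the steps of two public data sets, computed anew, that share its pattern of bonds formed, broken and changed in order between the same elements.

H1a-H1b has to be made, and C1-H1a and C1-H1b have to be broken, while C1-O6 rises to a double bond. One molecule gives two. The reactant `C/N=C1/[CH2:1][O:6]CO1` is a five-membered ring of three carbons and two oxygens. Going round the ring from C1, the atoms are O6, an unlabelled methylene carbon, a second ring oxygen, and an unlabelled ring carbon that is bonded back to C1. This unlabelled ring carbon carries an exocyclic carbon-nitrogen double bond, and the nitrogen bears a methyl group. C1 is a methylene carbon whose four neighbours are O6, the ring carbon that bears the nitrogen, H1a and H1b. O6 has two neighbours, C1 and the unlabelled methylene carbon, and carries no formal charge in the reactant. Both reacting hydrogens are bonded to C1. The methylene carbon between the two oxygens and the methyl group keep all their hydrogens, and the carbon-nitrogen double bond and the second ring oxygen are drawn unchanged on both sides. At the saddle point C1, H1a and H1b form a three-membered ring, and C1-O6 lies outside it. In `C/N=C1/[C-:1]=[O+:6]CO1` the ring is still five-membered, C1 now bears no hydrogen and a formal negative charge, and O6 bears a formal positive charge. H1a and H1b leave as the molecule `[H][H]`.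

Geometries from B3LYP-D3(BJ)/def2-SVP; on them electronic energies in the gas phase, barriers from the minimum at the reactant end of the path. This step's barrier is 93.9 kcal/mol at M06-2X/def2-TZVP and 91.3 kcal/mol at ωB97M-V/def2-TZVP: it moves by -2.6 kcal/mol. The class's own record, 75 steps computed alike: a median move of -2.8 kcal/mol, eight of ten from -3.0 kcal/mol to -2.5 kcal/mol: this step lies inside that span. What to allow for on a next step of this class computed alike: 0.3 kcal/mol around the barrier at M06-2X/def2-TZVP with the class's median added, as in eight of ten or more of these steps. For this step too the sum came within the allowance: 91.1 kcal/mol, 0.2 kcal/mol from its barrier at ωB97M-V/def2-TZVP; with nothing added the two barriers lie 2.6 kcal/mol apart; this step is one of the 75 steps counted.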